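`C[N:3]([C:1](c1ccco1)=[O:6])[SiH:4](C)C>>C/[N:3]=[C:1](\c1ccco1)[O:6][SiH:4](C)C`

`C[N:3]([CH:1]=[O:6])[SiH:4](C)C>>C/[N:3]=[CH:1]/[O:6][SiH:4](C)C`

The two reactions drawn here belong to one class: read from left to right, each is a 1,3-shift of a silyl group from nitrogen to oxygen.

Both reactions share one reacting core: nitrogen N3 carries a methyl group and a dimethylsilyl group and is bonded to C1, which is double-bonded to O6. The silicon atom of that silyl group, Si4, bears one hydrogen atom and two methyl groups. Each reactant is a silylated amide: the 2-furyl member starts from an amide of furan carboxylic acid, the hydrogen member from a formamide. In both reactions the Si4-O6 bond forms and the Si4-N3 bond breaks; N3-C1 rises to a double bond and C1-O6 drops to a single bond. The one group changed from one member to the other stands on C1: a 2-furyl group in the 2-furyl member, a hydrogen atom in the hydrogen member. The 2-furyl group is a five-membered ring with one oxygen atom, joined through the ring carbon next to that oxygen. C1 is in neither the bond that forms nor the bond that breaks; it is the atom bonded to both N3 and O6. Each product is a silyl imidate, with N3 still bearing its methyl group, O6 bonded to Si4, and the group on C1 in place.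

Which barrier is the lower is said only for gaps over 1.0 kcal/mol; either member's barrier starts from the reactant at its lowest located minimum; the numbers compared are electronic energies in the gas phase; both levels use one set of geometries, optimised at B3LYP-D3(BJ)/def2-SVP. At M06-2X/def2-TZVP the barrier is 14.9 kcal/mol for the 2-furyl member and 19.0 kcal/mol for the hydrogen member; the 2-furyl member's is the lower by 4.1 kcal/mol. At ωB97M-V/def2-TZVP one finds a barrier of 13.7 kcal/mol for the 2-furyl member and of 17.6 kcal/mol for the hydrogen member; between the two lies a gap of 3.9 kcal/mol, the 2-furyl member being the lower. With the change of level the 2-furyl member's barrier moves by -1.2 kcal/mol and the hydrogen member's by -1.4 kcal/mol; the gap between the two, counted as the hydrogen member's barrier less the 2-furyl member's, changes from +4.1 kcal/mol to +3.9 kcal/mol, by 0.2 kcal/mol. For the 244 pairs counted in this class, which 171 reactions make up, a barrier's move has a median size of 1.3 kcal/mol, a gap's move one of 0.3 kcal/mol, and eight of ten gaps move by no more than 0.7 kcal/mol; where the gap is called at M06-2X/def2-TZVP, in 154 pairs, the order holds at ωB97M-V/def2-TZVP in 135, turns in none and is too close to call in 19; the count takes in this pair too. Where a further pair of the class comes in, the estimate of the gap at ωB97M-V/def2-TZVP is the gap at M06-2X/def2-TZVP, to within 0.7 kcal/mol in eight cases of ten; a barrier by itself moves by 1.3 kcal/mol in the median, at least twice as far as a gap (0.3 kcal/mol); how true either level is lies outside these numbers. With 0.2 kcal/mol, the move of this pair's gap lies within the allowance of 0.7 kcal/mol; the pair's order holds: the 2-furyl member has the lower barrier at M06-2X/def2-TZVP and at ωB97M-V/def2-TZVP.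

How often such an estimate holds was counted on some computed cases of the class; for further cases it may hold less often.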